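How high is the barrier of the step `C1C[C@@H]([N:8](CC1)CC(N1N=C(C)C[C@H]1c1c(cccc1)O)=O)[N+]([O-])=O.c1c([CH2:7][Br:1])ccc(c1)F>>CC1=NN(C(=O)C[N@@+:8]2([CH2:7]c3ccc(F)cc3)CCCC[C@@H]2[N+](=O)[O-])[C@H](c2ccccc2O)C1.[Br-:1]`, and what does its transition state look like?

On the substrate, N8 is a tertiary ring nitrogen. One ring neighbour of N8 bears the nitro group, and its remaining substituent is a methylene joined to a carbonyl group. On the other partner, C7 is a methylene that carries Br1 and a benzene ring with fluorine para to C7. Two bonds change: N8-C7 forms and C7-Br1 breaks. In the product N8 carries a formal positive charge and four carbon neighbours, and Br1 is a bromide anion. The step is a halide displacement at carbon by a tertiary amine.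

From the structures one would expect two neutral partners to become an ion pair, with only the attraction within the pair and internal contacts to pay for the separation. The forecaster reasoned that the nitro group and the carbonyl would reduce the availability of the lone pair on N8, and that this would raise the barrier. Against that, the aromatic ring on C7 should stabilise the transition state, and the phenol hydroxyl group might stabilise the departing bromide. It reasoned that much of the charge would be transferred at the saddle point, so the carbon-bromine bond should be stretched. It judged that the weak nucleophile would need close approach, so the forming bond should be fairly advanced.

The transition state comes next. The optimised structure has lengths of 1.96 Å for N8-C7 and 2.66 Å for C7-Br1 at the saddle point, with an angle N8-C7-Br1 of 155° at the saddle. Beside these stand C7-Br1 at 1.96 Å at the path's start and N8-C7 at 1.55 Å at the path's end. The blind forecast of 2.08 Å for N8-C7 in the transition state is 0.12 Å longer than the calculated value. On the breaking bond, the forecast of 2.55 Å for C7-Br1 is 0.11 Å shorter than the calculated value. Bond orders (Wiberg) and charges are those of GFN2-xTB. The saddle point shows an N8-C7 bond order of 0.40 in the transition structure and a C7-Br1 bond order of 0.37.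

Now the height of the step. OrbMol v2 (a neural network potential) produced both geometries and energies. Gas-phase electronic energy is meant, measured from the complex of both partners, unless said otherwise. The climb comes out as a barrier of 38.3 kcal/mol. The blind forecast of 24.0 kcal/mol for the barrier lies 14.3 kcal/mol under the calculated value. The path was followed from a single initial conformer. The potential aims to copy ωB97M-V in def2-TZVPD.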